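Two bonds have to be broken in `C/C(C1CCC1)=[C:1]1\[CH2:2][C:5](=O)[O:8]1>>CC(C1CCC1)=[C:1]=[O:8].O=[C:5]=[CH2:2]`: C2-C1 and C5-O8. The step drawn here, read from left to right, is a [2+2] cycloreversion of a 4-alkylidene beta-lactone to two ketenes. The reactant is a four-membered lactone ring of three carbons and one oxygen, with an alkylidene group outside the ring. C1 is the ring carbon that bears this group, through a double bond to a carbon carrying a methyl group and a cyclobutyl group. C2 is a methylene carbon bonded to C1, C5 is the lactone carbonyl carbon, and O8 is the ring oxygen bonded to C5. The two broken bonds share no atom and lie opposite each other in the ring, which opens into two fragments of two ring atoms each. The fragment with C1 and O8 becomes the substituted ketene: C1 is its inner carbon, O8 is its oxygen, and O8-C1 rises to a double bond. The methyl and cyclobutyl groups stand on the other carbon of this ketene. The fragment with C2 and C5 becomes the unsubstituted ketene: C2 is its methylene end, C5 is its inner carbon, and C2-C5 rises to a double bond. The carbonyl oxygen of the lactone is the oxygen of this second ketene. No bond on the product side joins two atoms that were unbonded in the reactant. In this class one molecule becomes two; the geometries, the harmonic frequencies and the energies all come from one level, B3LYP-D3(BJ)/def2-SVP in the gas phase; both reaction energies are taken between the separate, relaxed molecules of the two sides, the reactant side's energy being taken off the product side's; each species counts as an ideal gas at 1 atm, 298.15 K. A correction of -16.8 kcal/mol leads from this step's reaction energy of 30.4 kcal/mol in electronic energy to 13.6 kcal/mol in free energy. -13.2 kcal/mol is the entropy term by itself: splitting one molecule into two trades vibration for translation and rotation; the remaining -3.6 kcal/mol of the correction comes from zero-point energy and thermal enthalpy. Across all classes, over 8,144 computed steps in which one molecule becomes two (none larger than 24 non-hydrogen atoms), the corrections centre on a median of -15.1 kcal/mol, with four in five between -17.1 kcal/mol and -13.3 kcal/mol; a step of an unknown class can go by this: take 15.1 kcal/mol off its electronic reaction energy, give or take 2.0 kcal/mol. The margin is too narrow for some kinds of splitting, though, which take off about 18 kcal/mol. Within the class, over 54 counted steps, the correction has its median at -17.2 kcal/mol; -17.7 kcal/mol to -16.9 kcal/mol holds four of five; this step's own correction lies over that range. The reaction energy in free energy of a further step of this class is estimated by its electronic reaction energy less 17.2 kcal/mol, the margin being 0.5 kcal/mol, that range's farthest reach from its median; a margin here is on the correction alone, not on the reaction energy's own accuracy. Here the rule by the count of molecules yields 15.3 kcal/mol and the calculation 13.6 kcal/mol: a gap of 1.7 kcal/mol, inside that rule's margin of 2.0 kcal/mol. The class's rule on this step: 30.4 kcal/mol less 17.2 kcal/mol gives 13.2 kcal/mol, 0.4 kcal/mol from the computed 13.6 kcal/mol, inside the class's margin of 0.5 kcal/mol; on this step the class's rule is the closer of the two; since the class's margin is the longer side of the class's range, a step beyond the end nearer the median can still lie inside that margin.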